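A: The forecaster could see the two drawn structures, `CN1C[C:7](=O)[CH:2]2[NH:8][CH:4]12` and `CN1C[C:7](=O)[NH:8][CH:2]=[CH:4]1`, the list of bonds that change, and the method. It saw no energy and no geometry.

B: What do the drawings say by themselves?

A: The reactant has a five-membered ring with a methyl group on its ring nitrogen and a ketone carbon, C7. A three-membered ring is fused to it, made of C2, C4 and N8. In the step N8-C7 forms. C7-C2 breaks, and N8-C4 breaks. C2 and C4, drawn singly bonded in the reactant, are drawn doubly bonded in the product. N8 ends up between C7 and C2, so the product is a single six-membered ring holding an amide.

B: How did the forecaster go from there to a barrier?

A: The forecaster reasoned that opening the small ring and making an amide should push the step along. It also thought that reorganising three bonds in one event would be geometrically demanding. The forecaster judged N8 a reasonably good nucleophile and C7 a moderately electrophilic carbon. It reasoned that the methyl-bearing nitrogen next to C4 should support positive character there as N8 departs. From this it expected a barrier that is considerable without being prohibitive.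

B: And the geometry at the saddle point?

A: The forecaster pictured N8-C4 stretched but still partly intact. It expected the new bond from N8 to C7 to be roughly midway in its formation. The forecaster concluded that the transition state should therefore lie in the middle of the path.

B: Then to the calculation. Which lengths does it find?

A: The calculation gives N8-C7 at 1.90 Å and C7-C2 at 1.50 Å and N8-C4 at 2.30 Å at the transition state. For reference, the small ring starts with an N8-C4 distance of 1.47 Å at the reactant end of the path, and the amide ends with an N8-C7 distance of 1.37 Å at the product end of the path.

B: How far has each bond changed there?

A: A word on definitions: the bond orders are of Wiberg's kind, in the IAO basis and the charges are IAO charges, at B3LYP-D3(BJ)/def2-SVP. By that count, N8-C4 has covered 95% of the way to its product bond order at the transition state, and N8-C7 has covered 38% of the way to its product bond order. For the carbon-carbon bond, C7-C2 has covered 7% of the way to its product bond order.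

B: And averaged?

A: The calculation finds that on average the three forming and breaking bonds stand at 47% of their change in bond order.

B: Does N8 carry charge while it is between partners?

A: The calculation gives a charge of -0.44 e on N8 at the reactant end of the path and then a charge of -0.65 e on N8 at the transition state.

B: What moves in the imaginary mode?

A: The saddle point has a single imaginary frequency of 496i cm-1, and of the stretching of the three forming and breaking bonds in the imaginary mode, N8-C7 makes up 81%.

B: Now the energy. On what footing?

A: The convention: what follows is electronic energy at ωB97M-V/def2-TZVP on geometries from B3LYP-D3(BJ)/def2-SVP in the gas phase wherever nothing else is named, with each barrier counted from the minimum at the reactant end of the path. The calculation gives a barrier of 44.5 kcal/mol in electronic energy above the minimum at the reactant end of the path at ωB97M-V/def2-TZVP//B3LYP-D3(BJ)/def2-SVP in the gas phase. The step ends with a reaction energy of -29.0 kcal/mol in electronic energy between the minima at the two ends of the path at ωB97M-V/def2-TZVP//B3LYP-D3(BJ)/def2-SVP in the gas phase.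

B: Then item by item. The barrier?

A: On the barrier: the blind forecast of 38.0 kcal/mol for the barrier in electronic energy above the minimum at the reactant end of the path at ωB97M-V/def2-TZVP//B3LYP-D3(BJ)/def2-SVP in the gas phase came out 6.5 kcal/mol too low.

B: The forming bond?

A: On N8-C7: the blind forecast of 1.85 Å for N8-C7 at the transition state came out 0.05 Å too short, which counts as a hit.

B: The small-ring bond?

A: On N8-C4: the forecast of 2.05 Å for N8-C4 came out 0.25 Å too short.

B: And the position on the path?

A: On the position: the blind forecast that the transition state would be central holds: this is a central transition state.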